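`O1[CH:7]=[N:5][NH:9][CH:1]=[CH:3]1`

Both paths start from the same six-membered ring, `C1=[CH:3][O:6][CH:7]=[N:5]N1`. Read around the ring, C1 is double-bonded to C3, C3 is bonded to O6, O6 to C7, C7 is double-bonded to N5, and N5 is bonded to N9, which carries a hydrogen and closes the ring at C1. On both paths C3 gains a new bond and C7-N5 drops to a single bond. The partner that C3 finds, and the fate of the ring, set the two paths apart.

Path 2 is drawn as `C1=[CH:3][O:6][CH:7]=[N:5]N1>>c1[nH][n:5]([CH:7]=[O:6])[cH:3]1`. C3-N5 forms and C3-O6 breaks, while C7-O6 rises to a double bond. C7 and O6 leave the ring and end up as a formyl group on N5. The ring that remains holds four atoms: N5, C3, C1 and N9.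

Path 1 is drawn as `O1[CH:7]=[N:5][NH:9][CH:1]=[CH:3]1>>O1[C@H:7]2[N:5]=[NH+:9][CH-:1][C@@H:3]12`. Here C7-C3 forms across the ring, C3-C1 drops to a single bond, and N5-N9 rises to a double bond. No bond breaks as drawn. The oxygen stays on both C3 and C7, so a three-membered ring containing oxygen is fused to a five-membered ring of C7, N5, N9, C1 and C3.

Three questions are open. How far have the changing bonds come at each transition state? How high is each barrier above the shared reactant? How do the two reaction energies compare?

By bond order is meant the Wiberg bond order in the IAO basis, at B3LYP-D3(BJ)/def2-SVP. On path 2 the reacting atoms C3, O6, C7 and N5 form a ring of four atoms at the saddle point. The optimised structure has lengths of 2.26 Å for C3-N5 and 2.24 Å for C3-O6 at the transition state of path 2. In terms of progress, C3-N5 has covered 42% of the way to its product bond order, and C3-O6 has covered 79% of the way to its product bond order.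

The product of path 1 is drawn with a formal negative charge on C1 and a formal positive charge on N9. The bond to follow on this path is the new one. The saddle point shows a C7-C3 distance of 1.73 Å at the transition state of path 1, and C7-C3 has covered 73% of the way to its product bond order.

Now the energies. What follows is electronic energy at ωB97M-V/def2-TZVP on geometries from B3LYP-D3(BJ)/def2-SVP in the gas phase wherever nothing else is named, with each barrier counted from the minimum at the reactant end of the path. Set side by side, going from path 1 to path 2 raises the barrier in electronic energy above the minimum at the reactant end of the path at ωB97M-V/def2-TZVP//B3LYP-D3(BJ)/def2-SVP in the gas phase by 62.5 kcal/mol, from 25.3 kcal/mol to 87.8 kcal/mol. Path 1 is favoured over path 2, of the paths computed.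

Where do the two saddle points stand along their paths? The transition state is late in both paths. On path 2 one bond forms while another breaks, and the question is which of them has come further. C3-O6 is further along than C3-N5 at the transition state of path 2.

What about the two products? The reaction energy in electronic energy between the minima at the two ends of the path at ωB97M-V/def2-TZVP//B3LYP-D3(BJ)/def2-SVP in the gas phase on path 1, 23.7 kcal/mol, is higher than that on path 2, 14.6 kcal/mol.

The geometry optimisations carry barriers of their own. Path 2 has an 83.5 kcal/mol barrier in electronic energy above the minimum at the reactant end of the path at B3LYP-D3(BJ)/def2-SVP in the gas phase on path 2. Path 1 has a 26.0 kcal/mol barrier in electronic energy above the minimum at the reactant end of the path at B3LYP-D3(BJ)/def2-SVP in the gas phase on path 1.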